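What can one read off `Fc1cccc([N:4]=[N+:1]=[N-:9])c1.c1coc([C:5]#[CH:7])c1>>Fc1cccc(-[n:4]2[n:1][n:9][cH:7][c:5]2-c2ccco2)c1` with the structures alone? The forecaster pictured the three-nitrogen chain adding across the triple bond in one transition state. As drawn, from left to right, this step is a 1,3-dipolar cycloaddition of an azide to an alkyne. Partner A is `[N-:9]=[N+:1]=[N:4]c1cccc(F)c1`, which bears N1, N4 and N9, and partner B is `[CH:7]#[C:5]c1ccco1`, which bears C5 and C7.

Before going on, what do the drawings fix? N4 carries the fluorophenyl ring, C5 carries the furan ring and C7 carries a hydrogen. N1 stands between N4 and N9. The fluorine stands meta to the azide on the phenyl ring. The new bonds are N4-C5 and N9-C7, and they close a five-membered ring in which the two rings sit on neighbouring atoms.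

What might tell the two new bonds apart? The forecaster reasoned that the meta-fluorine should draw density from the azide. It reasoned that this would make N9 a slightly better electrophile toward C7. The furan ring was thought to push density toward C7. The pairing of N9 with C7 should therefore be the leading interaction. The lone hydrogen on C7 was thought to help that contact as well. C5 would have to turn its furan ring to sit next to the fluorophenyl group, so N4-C5 should trail. The forecaster guessed a tighter N9-C7 contact and a looser N4-C5 contact, with both bonds still long.

How far along the path should such a structure stand? The forecaster pictured a central transition state with the ring clearly taking shape.

And how high should the step be? The forecaster argued that the azide must bend and the alkyne must distort from linearity. It thought that little charge stabilization would be on offer. Neither substituent was thought to be a strong enough activator to change this much. Leaving a loosely bound complex should add a further free-energy cost. The forecaster inferred a figure for the barrier above that complex.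

What, then, stands at the top of the path in the calculation? The optimised structure has a single imaginary frequency of 410i cm-1. Its contact on the furan side comes out as N4-C5 at 2.35 Å at the transition state, and the forecast of 2.30 Å for N4-C5 is 0.05 Å shorter than the calculated value and counts as a hit. The contact on the hydrogen-bearing carbon, at the same saddle point, shows N9-C7 at 2.04 Å. The forecast of 2.17 Å for N9-C7 is 0.13 Å longer than the calculated value and counts as a hit.

How does the imaginary mode divide the motion between these contacts? N4-C5 makes up 22% of the stretching of the two forming bonds in the imaginary mode, and N9-C7 makes up 78% of the stretching of the two forming bonds in the imaginary mode.

What do the same two contacts look like in the finished ring? The path ends with N4-C5 at 1.37 Å at the product end of the path and N9-C7 at 1.36 Å.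

Lengths leave open how much bonding is present, and that question needs a definition: bond orders are Wiberg bond orders in the IAO basis and charges are IAO charges, at B3LYP-D3(BJ)/def2-SVP. The saddle point carries an N4-C5 bond order of 0.20 at the transition state and an N9-C7 bond order of 0.37. What of the two bonds that give up order? There the same structure has an N1-N9 bond order of 2.07 and a C5-C7 bond order of 2.45.

How much of the whole change do the forming bonds have behind them at this point? N4-C5 has made 17% of its change in bond order, and N9-C7 has made 27% of its change in bond order. The two forming bonds have made 22% of their change in bond order on average. The blind forecast that the transition state would be central does not hold: this is an early transition state.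

Energies remain, and their terms have to be fixed ahead of any figure: energies are given in free energy (harmonic, 1 M) at ωB97M-V/def2-TZVP//B3LYP-D3(BJ)/def2-SVP in the gas phase and a barrier is counted from the complex of the two partners, unless something else is named. What does it cost to bring each partner into its saddle-point shape? The electronic distortion energy of partner B at B3LYP-D3(BJ)/def2-SVP in the gas phase, 7.5 kcal/mol, is smaller than that of partner A, 19.5 kcal/mol. How do those costs stand against the attraction between the partners? The 19.5 kcal/mol of electronic energy to distort partner A, the 7.5 kcal/mol of electronic energy to distort partner B and the electronic interaction energy of -14.7 kcal/mol between them add up to the barrier of 12.3 kcal/mol in electronic energy above the separated molecules at B3LYP-D3(BJ)/def2-SVP in the gas phase.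

What separates the two ends of the path? The calculation has a reaction energy of -57.6 kcal/mol between the minima at the two ends of the path, in free energy (harmonic, 1 M) at ωB97M-V/def2-TZVP//B3LYP-D3(BJ)/def2-SVP in the gas phase.

And the height of the step itself? The answer in the calculation is a barrier of 26.3 kcal/mol above the complex of the two partners, in free energy (harmonic, 1 M) at ωB97M-V/def2-TZVP//B3LYP-D3(BJ)/def2-SVP in the gas phase. The blind forecast of 28.5 kcal/mol for the barrier in free energy (harmonic, 1 M) above the complex of the two partners at ωB97M-V/def2-TZVP//B3LYP-D3(BJ)/def2-SVP in the gas phase lies 2.2 kcal/mol over the calculated value.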